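`CC[C:9](=[O:8])/[CH:6]=[C:7](/C)[O:2][C:5](=O)c1ccccn1>>CC/[C:9]([O:8][C:5](=O)c1ccccn1)=[CH:6]/[C:7](C)=[O:2]`

`CC[C:9](=[O:8])/[CH:6]=[C:7](/C)[O:2][C:5](=O)COC>>CC/[C:9]([O:8][C:5](=O)COC)=[CH:6]/[C:7](C)=[O:2]`

The two reactions drawn here belong to one class: read from left to right, each is a 1,5-shift of an acyl group between the two oxygens of an enol ester of a 1,3-dicarbonyl compound.

The 2-pyridyl member and the methoxymethyl member differ at one position, the group on C5. In the 2-pyridyl member that group is a pyridine ring, joined through the ring carbon next to the ring nitrogen. In the methoxymethyl member it is a methylene carbon that carries a methoxy group. The rest of the two drawings is identical. Each reactant is an enol ester. C5 is the ester carbonyl carbon, double-bonded to its own oxygen and single-bonded to O2. O2 stands on C7, which also bears a methyl group and is double-bonded to C6. C6 carries one hydrogen and is joined to C9, a ketone carbon that bears an ethyl group and is double-bonded to O8. In both reactions O8-C5 forms and O2-C5 breaks, so the acyl unit leaves O2 for O8. C9-C6 rises to a double bond, as does C7-O2, while O8-C9 and C6-C7 each drop to a single bond. The varied group is bonded directly to C5, the atom shared by the forming and the breaking bond, and it stays on C5 throughout. Each product is again an enol ester, with the ester oxygen on the ethyl-bearing end of the chain and a methyl ketone at the other end.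

The two barriers have the same kind of zero: the reactant at its lowest located minimum; two barriers that lie 1.0 kcal/mol or less apart count as too close to call; one set of geometries, from B3LYP-D3(BJ)/def2-SVP, serves both levels; all barriers here are electronic energies in the gas phase. At M06-2X/def2-TZVP the barrier is 16.8 kcal/mol for the 2-pyridyl member and 18.1 kcal/mol for the methoxymethyl member, a gap of 1.3 kcal/mol with the 2-pyridyl member as the lower. The 2-pyridyl member's barrier stands at 14.0 kcal/mol and the methoxymethyl member's at 15.6 kcal/mol at ωB97M-V/def2-TZVP; between the two lies a gap of 1.6 kcal/mol, the 2-pyridyl member being the lower. The barriers move by -2.8 kcal/mol for the 2-pyridyl member and by -2.5 kcal/mol for the methoxymethyl member between M06-2X/def2-TZVP and ωB97M-V/def2-TZVP; with its sign, as the methoxymethyl member's barrier less the 2-pyridyl member's, the gap reads +1.3 kcal/mol and then +1.6 kcal/mol: a move of 0.3 kcal/mol. Across 311 counted pairs of 235 reactions in this class, 2.3 kcal/mol is the median size of a barrier's move and 0.2 kcal/mol that of a gap's; eight of ten gaps move by 0.4 kcal/mol or less; the order that is called at M06-2X/def2-TZVP, in 170 pairs, stands at ωB97M-V/def2-TZVP in 158, is turned round in none and is too close to call in 12; the count takes in this pair too. Should a further pair of this class come up, the gap at M06-2X/def2-TZVP stands for the gap at ωB97M-V/def2-TZVP, give or take 0.4 kcal/mol in eight cases of ten; the barriers themselves move at least twice as far: 2.3 kcal/mol in the median against 0.2 kcal/mol; these numbers leave aside how near either level comes to the truth. The gap of this pair moves by 0.3 kcal/mol, which lies within the 0.4 kcal/mol that covers eight cases of ten; the order of the two holds, with the 2-pyridyl member the lower at M06-2X/def2-TZVP as at ωB97M-V/def2-TZVP.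

How often such an estimate holds was counted on some computed cases of the class; for further cases it may hold less often.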